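`CCC(=O)/[CH:8]=[CH:3]/[CH2:7][N+:2](C)(C)[O-:6]>>CCC(=O)[C@H:8]([CH:3]=[CH2:7])[O:6][N:2](C)C`

`C[N+:2](C)([O-:6])[CH2:7]/[CH:3]=[CH:8]/c1ccc(C#N)cc1>>C[N:2](C)[O:6][C@@H:8](c1ccc(C#N)cc1)[CH:3]=[CH2:7]`

The pair shown is made of two reactions of a single class: from left to right as drawn, a [2,3]-Meisenheimer rearrangement of an allylic amine oxide each time.

Both members share one reacting framework: N2 bears two methyl groups and O6, and a chain of C7, C3 and C8 connects N2 to the varied group. On the left-hand side of each reaction stands an amine oxide with a formal positive charge on N2 and a formal negative charge on O6; C7 is a methylene carbon bonded to N2, and C3 and C8 are joined by a double bond. On the right-hand side stands an uncharged molecule in which O6 links N2 to C8, and C7 is the methylene end of a terminal vinyl group. Between the two sides, C8-O6 forms and C7-N2 breaks. C8-C3 drops to a single bond, and C3-C7 rises to a double bond. On the right-hand side, C8 is a stereocentre carrying O6, C3, a hydrogen and the varied group. The one group that differs is the substituent on C8. In the propanoyl member it is a propanoyl group, bonded through its carbonyl carbon; in the 4-cyanophenyl member it is a benzene ring bonded through a ring carbon, with the cyano group at the ring position opposite that carbon. On both sides of each reaction, the group stands on C8, an atom whose bonds change; the carbonyl carbon and the ring carbon are bonded to C8, and the ethyl part of the propanoyl group and the cyano group lie further off.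

The structures of reactants and products were optimised once, in the gas phase, and both media use them; for both members the reaction energy is taken between the reactant and the product, each at its lowest located minimum, right-hand side less left-hand side; what is compared throughout is the electronic reaction energy at B3LYP-D3(BJ)/def2-SVP; lower means more negative or less positive, and a lower member is named only where the two differ by more than 1.0 kcal/mol. The propanoyl member has a reaction energy of -12.7 kcal/mol in the gas phase, the 4-cyanophenyl member one of -11.5 kcal/mol; the propanoyl member's reaction energy is the lower of the two, by 1.2 kcal/mol. In a conductor-like polarizable continuum model of toluene the propanoyl member shows a reaction energy of -8.7 kcal/mol, the 4-cyanophenyl member one of -6.9 kcal/mol, so that the propanoyl member lies 1.8 kcal/mol lower. Subtracting the propanoyl member's reaction energy from the 4-cyanophenyl member's gives the energy of a formal exchange: the 4-cyanophenyl member's reaction forwards, the propanoyl member's backwards. As the medium changes, the propanoyl member's reaction energy shifts by +4.0 kcal/mol, the 4-cyanophenyl member's by +4.6 kcal/mol; the difference between the two changes by 0.6 kcal/mol, from +1.2 kcal/mol to +1.8 kcal/mol. The count for this class covers 40 pairs built from 31 reactions: a pair's difference changes by a median of 0.4 kcal/mol, against 4.0 kcal/mol for a reaction energy alone, both as sizes; in eight pairs out of ten the change is 0.6 kcal/mol or less; 22 pairs can be ranked in the gas phase, and in the conductor-like model of toluene the ranking is unchanged in 20, reversed in none and lost, as too close, in 2; this pair was itself counted. In the case of one more pair from this class, the difference in the conductor-like model of toluene can be put equal to the one in the gas phase, a rule that is off by 0.6 kcal/mol or less eight times out of ten; in 20 of the 22 ranked pairs the lower member stays the same; for a single reaction energy the median shift is 4.0 kcal/mol, two times the difference's 0.4 kcal/mol or more; agreement between the two settings is counted; the accuracy of the continuum model is a separate matter. This pair: a change of 0.6 kcal/mol in the difference, within the 0.6 kcal/mol that covers eight pairs in ten; in the gas phase as in the conductor-like model of toluene, the lower reaction energy belongs to the propanoyl member.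

How often such an estimate holds was counted on some computed cases of the class; for further cases it may hold less often.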